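The groups on the reacting atoms can be read straight off the drawing: `CC(=O)[N-:2][N+:5](C)=[CH2:9].Brc1ccc([C:1]#[CH:4])cc1>>CC(=O)[N:2]1[N:5](C)[CH2:9][C:1](c2ccc(Br)cc2)=[CH:4]1`. The step drawn here, read from left to right, is a 1,3-dipolar cycloaddition of an azomethine imine to an alkyne. The azomethine imine is a chain of three atoms, N2, N5 and C9. N2 carries the formal negative charge and an acetyl group, whose carbonyl carbon is bonded directly to it. N5, in the middle, carries the formal positive charge and a methyl group, and it is double-bonded to C9. C9 is a methylene end with two hydrogens and nothing else on it. The alkyne has two unlike ends. C4 is the terminal carbon and bears one hydrogen. C1 bears a phenyl ring with a bromine para to the alkyne. Two bonds form: C9-C1 joins the methylene end to the aryl-bearing carbon, and N2-C4 joins the acetyl-bearing nitrogen to the terminal carbon. C9-N5 drops to a single bond. C1-C4, a triple bond in the alkyne, is a double bond in the product. The product is a neutral molecule with no formal charges on N2 or N5. Its new ring has five members, two adjacent nitrogens and three carbons. The geometries are those optimised in the gas phase, and a solvent model enters by single-point energies on them; all barriers rest on electronic energies from B3LYP-D3(BJ)/def2-SVP; barriers are heights above the separated molecules. For this step a barrier of 8.0 kcal/mol in the gas phase stands beside one of 9.3 kcal/mol in a conductor-like polarizable continuum model of toluene, and the shift is +1.3 kcal/mol. Looking at all 187 counted steps of this class, eight of ten shifts lie from +1.0 kcal/mol to +3.0 kcal/mol, around a median of +1.7 kcal/mol; this step belongs to those counted and lies within that span. Where a further step of this class comes in, add 1.7 kcal/mol to the value in the gas phase, and the result estimates that step's barrier in the conductor-like model of toluene, plus or minus 1.3 kcal/mol (so far does the span reach from its median); no error of a continuum model is in that margin, only the spread of the shift; the margin of this class is larger than half of its median shift (1.3 kcal/mol against 1.7 kcal/mol): in eight of ten counted steps the barrier shifts the same way, by +1.0 kcal/mol at one end and +3.0 kcal/mol at the other. Carried out on this step, the rule gives 8.0 kcal/mol plus 1.7 kcal/mol, that is 9.7 kcal/mol; the calculation in the conductor-like model of toluene gives 9.3 kcal/mol, so that 0.4 kcal/mol lies between the two, inside the margin; with nothing added the gap would be 1.3 kcal/mol.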